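Student: In `C[BH-:4](C)[N+:3](Cc1ccccc1)=[CH2:6]>>C[B:4](C)[N:3](Cc1ccccc1)[CH3:6]`, where does the transition state lie, and how high is the barrier?

Tutor: Start with the bonds that have to be made and broken: H4-C6 forms and B4-H4 breaks. Both bonds share H4, so that one atom leaves B4 and ends up on C6. Now read the left side slowly, atom by atom. B4 carries two methyl groups, H4 and N3, and it bears the formal negative charge. N3 carries the benzyl group, B4 and C6, and it bears the formal positive charge, with a double bond to C6. C6 is a methylene end there, with two hydrogens of its own. On the right side neither B4 nor N3 bears a formal charge. C6 has three hydrogens, the former H4 among them, and C6-N3 drops to a single bond. B4 is left with three neighbours, the two methyl groups and N3, where it had four on the left. The benzyl group stays on N3 on both sides. Those are the structures, and your two questions now need the calculation.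

As drawn, from left to right, this step is a hydride shift from boron to carbon in the Lewis adduct of a borane and an imine. The step starts from the Lewis adduct of the borane and the imine, and the B-N bond stays; the saddle point and the path are computed here for that adduct alone, in the gas phase.

Now to the path itself. Here the level is B3LYP-D3(BJ)/def2-SVP in the gas phase, energies are told in electronic energy and a barrier is measured from the minimum at the reactant end of the path, save where something else is named. The bond orders are of Wiberg's kind, in the IAO basis and the charges are IAO charges. The path runs in one stage.

Take your questions in turn. Where does the transition state lie? The transition state is reached at 22% of the stretch of the path in which the bonds change. What do B4-H4 and H4-C6 look like at that place? 22% into the stretch of the path in which the bonds change, the electronic energy at B3LYP-D3(BJ)/def2-SVP in the gas phase stands at 28.3 kcal/mol above the minimum at the reactant end of the path; H4-C6 is 1.94 Å long (bond order 0.10), B4-H4 is 1.27 Å long (0.77).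

And how high is the barrier, your other question? The calculation finds a barrier of 28.3 kcal/mol in electronic energy above the minimum at the reactant end of the path at B3LYP-D3(BJ)/def2-SVP in the gas phase. Beside it stands a barrier of 27.7 kcal/mol in electronic energy above the minimum at the reactant end of the path at ωB97M-V/def2-TZVP//B3LYP-D3(BJ)/def2-SVP in the gas phase.

How far have the two changing bonds come at the transition state, by bond order? The two forming and breaking bonds have made 15% of their change in bond order at the transition state, on average: by that measure (under 40% early, over 60% late) it is early; where it lies on the way, in per cent of the stretch, is another measure.

Now go on along the path, with your eye on H4, B4 and C6. What do H4-C6 and B4-H4 look like at the next stop? 51% into the stretch of the path in which the bonds change, the electronic energy at B3LYP-D3(BJ)/def2-SVP in the gas phase stands at 22.4 kcal/mol above the minimum at the reactant end of the path; H4-C6 is 1.47 Å long (bond order 0.40), B4-H4 is 1.38 Å long (0.45).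

At 51% of that stretch the path is not yet at its end: the energy there lies 58.8 kcal/mol above the minimum at the product end of the path. The step as a whole has a reaction energy of -36.4 kcal/mol in electronic energy between the minima at the two ends of the path at B3LYP-D3(BJ)/def2-SVP in the gas phase.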